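The reactant `C[C@@:3]1([CH2:6]O)C[NH:4]1` is an aziridine. Its ring carbon C3 carries a methyl group and the hydroxymethyl carbon C6, and its ring neighbour N4 carries one hydrogen. In the product `C[C-:3]1C[NH+:4]1[CH2:6]O` the hydroxymethyl group sits on N4, which is drawn with a positive charge, and C3 is drawn with a negative charge.

Which bonds must change? C3-C6 breaks and C6-N4 forms. C3, N4 and C6 make up a ring of three atoms at the transition state, so C6 moves from one ring atom to its neighbour.

What would one expect from the structures alone? The forecaster reasoned that turning a neutral amine into a species with separated charges should be costly when nothing surrounds the molecule to steady those charges. It reasoned that the negative carbon would get little support from the positive nitrogen beside it, and that the methyl group would give none. The forecaster held that the barrier should be the cost of the product plus the barrier of the return migration.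

Where would the transition state lie? The forecaster argued that so costly a step should have a transition state that looks like the product. On the sequence, it reasoned that nothing would pull C6 toward N4 until the electron pair began to settle on C3. The forecaster therefore expected the old bond to give way first and the new bond to form only once the migrating carbon had swung over. It pictured a path in two stages through a single transition state.

Two conventions are needed for the walk along the path. For the energies, the level is B3LYP-D3(BJ)/def2-SVP in the gas phase and the energies are given in electronic energy, unless something else is named; a barrier is counted from the minimum at the reactant end of the path. For the bonds, bond orders are Wiberg bond orders in the IAO basis and charges are IAO charges.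

Where do the atoms stand at the start of the stretch? In the triangle of C3, N4 and C6, at 3% of the stretch of the path in which the bonds change the electronic energy at B3LYP-D3(BJ)/def2-SVP in the gas phase is 49.2 kcal/mol above the minimum at the reactant end of the path, with C6-N4 at 2.19 Å (bond order 0.03), C3-C6 at 1.77 Å (0.88).

The next thing to look at is the top of the profile, with the same two distances and bond orders. There, at 64% of that stretch the energy is 105.8 kcal/mol, with C6-N4 at 1.85 Å (bond order 0.50), C3-C6 at 2.14 Å (0.34).

How high is the top? The calculation gives a 105.8 kcal/mol barrier in electronic energy above the minimum at the reactant end of the path at B3LYP-D3(BJ)/def2-SVP in the gas phase. A second treatment on the same geometry gives a 105.8 kcal/mol barrier in electronic energy above the minimum at the reactant end of the path at ωB97M-V/def2-TZVP//B3LYP-D3(BJ)/def2-SVP in the gas phase. On the height, the blind forecast of 65.0 kcal/mol for the barrier in electronic energy above the minimum at the reactant end of the path at B3LYP-D3(BJ)/def2-SVP in the gas phase came out 40.8 kcal/mol too low.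

Where does the top lie among the bond changes? According to the calculation, the blind forecast that the transition state would be late does not hold: judged by how far the bond changes have come, the transition state is central.

Do the two bonds change one after the other? On the sequence, the forecast that C3-C6 would change before C6-N4 along the path stays open: the calculation does not settle it.

What is the form of the path as a whole? On that question, the forecast that the path would run in two stages does not hold: the path runs in one stage.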